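`[Pd:3]([Br:1])(<-[C:2]1N(c2c(cc(C)cc2C)C)C=CN1c1c(C)cc(C)cc1C)[C@@H:6](C(=O)OC)[CH2:4]c1c(cc2n(C)c(nc2c1)C1CCNCC1)Cl`

The aryl ring with its chlorine, its fused imidazole ring bearing a methyl group and a piperidine ring, and the methyl ester on C6, all come through the step untouched. The step reads: `[Pd:3]([Br:1])(<-[C:2]1N(c2c(cc(C)cc2C)C)C=CN1c1c(C)cc(C)cc1C)[C@@H:6](C(=O)OC)[CH2:4]c1c(cc2n(C)c(nc2c1)C1CCNCC1)Cl>>[PdH:3]<-1([Br:1])(<-[CH:6](=[CH:4]1c1c(Cl)cc2n(C)c(nc2c1)C1CCNCC1)C(=O)OC)<-[C:2]1N(c2c(cc(C)cc2C)C)C=CN1c1c(C)cc(cc1C)C`

The step is a beta-hydride elimination at palladium. At the start Pd3 bears a dimesityl imidazolylidene carbene and bromide. A neural network potential named OrbMol v2 produced both geometries and energies. Though it is not drawn, at the start H4 and C4 are already held by Pd3, an agostic contact. As drawn, Pd3-H4 forms, and C4-H4 breaks; C4 joins Pd3 as part of the bound alkene.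

A blind forecaster saw the structures, the kind of step and a remark on the starting form, and no number. It reasoned that the start was already agostic, with C4-H4 leaning on Pd3 in the site opposite bromide, so that only a short slide of H4 from C4 to the metal remained and the barrier looked small. It judged the geometry favourable too, with the new hydride settling opposite the weak partner bromide rather than the carbene, and with C6 staying opposite C2 as it became one end of the side-on alkene, easing two strong donors that faced each other. The ester on C6 seemed to strengthen its bond to palladium a little, yet it also promised an alkene that accepted electrons well from the rich metal hydride. The aryl group on C4 was thought to support the positive charge developing there, although its ortho chlorine cost a little by twisting the ring. The forecaster judged the end slightly uphill, the agostic alkyl being the usual favourite with the acceptor alkene narrowing the gap, and it took the saddle point for a late one, with Pd3-H4 almost a full bond and C4-H4 well stretched.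

At the start C6 stands across Pd3 from C2, at the end the former H4 from Br1; forms with the ligands rearranged were not computed. The bound alkene ends with its two groups on opposite sides of the double bond. At the outset C4-H4 is 1.24 Å, at the top 1.66 Å, and at the top Pd3-H4 is 1.55 Å, at the finish 1.53 Å. The guess for C4-H4 at the saddle, 1.47 Å, came out 0.19 Å too short, and on Pd3-H4 at the transition state the forecaster said 1.60 Å, which is 0.05 Å too long. Pd3-C4 moves from 2.27 Å at the outset to 2.22 Å at the top, and Pd3-C6 goes from 2.05 Å at the outset to 2.13 Å at the top and to 2.23 Å at the finish. C6-C4 measures 1.41 Å at the top, against 1.48 Å at the outset and 1.37 Å at the finish. Pd3-Br1 is 2.44 Å at the outset, 2.50 Å at the top and 2.56 Å at the finish, and Pd3-C2 runs from 2.05 Å at the outset to 2.02 Å at the top and to 2.00 Å at the finish. The angle C4-H4-Pd3 is 87° at the top and 65° at the finish.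

OrbMol v2 was fitted to ωB97M-V/def2-TZVPD; a small network taught at that level on like steps corrected its electronic energies. The electronic energies include no zero-point energy, while a hydrogen moves in this step. Energies are gas-phase electronic energy, counted from the first minimum. The path makes a climb of 2.0 kcal/mol to the saddle point. The path started from one initial conformer. For the barrier the forecast was 5.0 kcal/mol, 3.0 kcal/mol too high. The second minimum sits 1.6 kcal/mol below the first. For end minus start the forecast was 2.5 kcal/mol, 4.1 kcal/mol too high. One barrier of the step, forward or back, lies near the method's error.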